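In `CCO[C:4](/[CH:6]=[N:8]/C)=[CH:1]/[O:7][SiH:9](C)C>>CCO/[C:4](=[CH:6]/[N:8](C)[SiH:9](C)C)[CH:1]=[O:7]`, the bond to be made is N8-Si9 and the bond to be broken is O7-Si9. The step drawn here, read from left to right, is a 1,5-shift of a silyl group from oxygen to nitrogen.

What is the reactant? It is `CCO[C:4](/[CH:6]=[N:8]/C)=[CH:1]/[O:7][SiH:9](C)C`, an open chain with the silyl group on oxygen. O7 is bonded to C1 and to Si9. C1 carries one hydrogen and a double bond to C4. C4 carries an ethoxy group and is joined by a single bond to C6. C6 carries one hydrogen and a double bond to N8, and N8 bears a methyl group. One end of the molecule is a silyl enol ether and the other an imine.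

Which atoms lie between the two ends of the shift? The chain O7, C1, C4, C6, N8 holds five atoms, with the oxygen at one terminus and the nitrogen at the other.

What does silicon bear? Si9 carries one hydrogen and two methyl groups, and all three stay on it from one side of the reaction to the other. The ethoxy group on C4 and the methyl group on N8 also appear unchanged on both sides.

What happens to the bonds of the chain? C1-O7 rises to a double bond. C4-C1 drops to a single bond. C6-C4 rises to a double bond. N8-C6 drops to a single bond.

What is new in the product? In `CCO/[C:4]([CH:1]=[O:7])=[CH:6]/[N:8](C)[SiH:9](C)C`, C1 is an aldehyde carbon, and N8 bears C6, its methyl group and Si9.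

Barriers from the reactant at its lowest located minimum, in electronic energy, in the gas phase, on geometries optimised at B3LYP-D3(BJ)/def2-SVP.

+2.1 kcal/mol: by so much this step's barrier moves from B3LYP-D3(BJ)/def2-SVP, 4.8 kcal/mol, to ωB97M-V/def2-TZVP, 6.9 kcal/mol. Over 49 steps of the class, computed alike, that change has a median of +0.1 kcal/mol; its middle eight tenths run from -0.8 kcal/mol to +2.0 kcal/mol: this step lies over the upper end of that span. Between B3LYP-D3(BJ)/def2-SVP and ωB97M-V/def2-TZVP the class's median move is small, +0.1 kcal/mol: on a next step of this class computed alike it is the allowance that counts: 1.9 kcal/mol around the barrier at B3LYP-D3(BJ)/def2-SVP with the median added, as in eight of ten or more of these steps. For this step the sum did not come within the allowance: 4.9 kcal/mol, 2.0 kcal/mol from its barrier at ωB97M-V/def2-TZVP; without the median added the miss is 2.1 kcal/mol; this step is itself among the 49 steps counted.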